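The first thought on seeing these structures goes to the six-membered ring on the left: `O=[N+]([O-])c1cccc([C:9]2=[C:2](Cl)[CH2:5][O:1][C:6](=O)[CH2:3]2)c1>>O=[C:6]=[O:1].O=[N+]([O-])c1cccc([C:9](=[CH2:3])[C:2](Cl)=[CH2:5])c1`. The step drawn here, read from left to right, is a retro-hetero-Diels-Alder loss of carbon dioxide from a 3,6-dihydro-2-pyranone to a diene. Counting round, the ring is C9, C2, C5, O1, C6 and C3. C9 carries the nitrophenyl group and C2 the chlorine, and those two atoms are joined by the ring double bond. C3 is a methylene between C9 and the carbonyl carbon C6, and C5 is a methylene between C2 and the ring oxygen O1. On the right stand carbon dioxide, made of C6, O1 and the carbonyl oxygen, and a diene with methylene ends at C3 and C5, still holding the aryl group and the chlorine. Two bonds must break to get there, C3-C6 and C5-O1. In the drawing of the products, C3-C9 and C2-C5 gain double-bond character, C9-C2 drops to a single bond, and O1-C6 rises to a double bond.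

The forecaster reasoned that both bonds would go in a single pericyclic event. It reasoned that the two sigma bonds must be stretched far before the new pi bonds compensate. The forecaster concluded that this stretching would be what the barrier pays for. The forecaster thought the carbon-oxygen bond the more polar and weaker of the two. That bond should stretch further in relative terms than C3-C6, and C3-C6 should be strongly stretched as well. The forecaster reasoned that neither bond would be severed at the transition state and that the diene would be only partly formed. It concluded that the transition state would be central.

A synthetic chemist reading the calculation wants three things from it: how high the pass is, how long the two bonds are up there, and where along the path the pass stands. Start with the two ends of the step. Energies are given in electronic energy at ωB97M-V/def2-TZVP//B3LYP-D3(BJ)/def2-SVP in the gas phase, unless something else is named, and a barrier is counted from the reactant at its lowest located minimum. Lactone on one side, carbon dioxide and diene on the other, the balance of the step is a reaction energy of 1.1 kcal/mol in electronic energy between the separate, relaxed molecules of the two sides at ωB97M-V/def2-TZVP//B3LYP-D3(BJ)/def2-SVP in the gas phase. The climb over the pass comes out in the calculation as a barrier of 45.7 kcal/mol in electronic energy above the reactant at its lowest located minimum at ωB97M-V/def2-TZVP//B3LYP-D3(BJ)/def2-SVP in the gas phase. The blind forecast of 43.0 kcal/mol for the barrier in electronic energy above the reactant at its lowest located minimum at ωB97M-V/def2-TZVP//B3LYP-D3(BJ)/def2-SVP in the gas phase was 2.7 kcal/mol too low.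

Next come the two breaking bonds, one at a time. The carbon-carbon bond of the ring shows a C3-C6 distance of 1.52 Å at the reactant end of the path, and next comes a C3-C6 distance of 1.74 Å at the transition state. The forecast of 2.25 Å for C3-C6 was 0.51 Å too long. Over at the ester oxygen, the calculation has a C5-O1 distance of 1.42 Å at the reactant end of the path and a C5-O1 distance of 2.22 Å at the transition state. The forecast of 2.10 Å for C5-O1 was 0.12 Å too short, which counts as a hit.

Lengths leave the electrons out of the account, so bond orders and charges come next. Charges are IAO charges and bond orders are Wiberg bond orders in the IAO basis, at B3LYP-D3(BJ)/def2-SVP. Along the carbon skeleton of the coming diene stand a C3-C9 bond order of 1.24 at the transition state, a C2-C5 bond order of 1.50 and a C9-C2 bond order of 1.32. The carbon dioxide fragment shows an O1-C6 bond order of 1.51. The ends of the breaking bonds carry charges worth setting beside their starting values. For the ring oxygen the pair is a charge of -0.33 e on O1 at the reactant end of the path and a charge of -0.43 e on O1 at the transition state. For the methylene carbon that lets go of it, the pair is a charge of -0.05 e on C5 at the reactant end of the path and a charge of -0.11 e on C5 at the transition state. The carbonyl carbon has a charge of 0.52 e on C6 at the reactant end of the path and a charge of 0.53 e on C6 at the transition state. Its partner in the other breaking bond has a charge of -0.31 e on C3 at the reactant end of the path and a charge of -0.31 e on C3 at the transition state.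

Now the motion that carries the molecule across. The structure at the top has a single imaginary frequency of 490i cm-1. C3-C6 makes up 55% of the stretching of the two breaking bonds in the imaginary mode, and C5-O1 makes up 45% of the stretching of the two breaking bonds in the imaginary mode. The path has a single stage.

That leaves the question of where along the path the top of the pass stands. Bond by bond, the bond order of C5-O1 at the transition state, 0.27, is smaller than that of C3-C6, 0.64. C3-C6 stands at 33% of its change in bond order at the transition state, and C5-O1 stands at 71% of its change in bond order. Along the path C3-C6 lags behind C5-O1. On average the two breaking bonds stand at 52% of their change in bond order at the transition state. The blind forecast that the transition state would be central holds: this is a central transition state.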